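The forecaster saw the two drawn molecules, the product, the list of bonds that change, and the level and medium of the calculation; it saw no energy, no distance and no bond order. The drawn structures say this much: partner A is `N#CC[N:3]=[N+:5]=[N-:4]`, which bears N3, N4 and N5, and partner B is `[CH2:7]=[C:8](C)S(C)(=O)=O`, which bears C7 and C8. In partner A the three nitrogen atoms stand in a row, N3 carrying the cyanomethyl group and N4 standing at the open end. In partner B the carbon C8 carries a methyl group and the methylsulfonyl group, and C7 is a methylene end. The product `C[C@:8]1(S(C)(=O)=O)[CH2:7][N:4]=[N:5][N:3]1CC#N` contains a ring of five atoms, closed by two new bonds: N3-C8 forms and N4-C7 forms.

From these structures the forecaster reasoned that the sulfonyl group would leave the alkene poor in electrons, so that the filled frontier orbital of the azide should donate into the empty orbital of the alkene. It reasoned that both orbitals should have their greatest weight at the terminal atoms (a mistake for the azide, whose filled frontier orbital is largest on the substituted nitrogen N3), and that the bond between the two termini should therefore be the shorter one at the saddle point. The forecaster thought that the full substitution of the other carbon would add to this, so that the bond to it should remain notably longer. For the barrier, the forecaster argued that the cyanomethyl group would weaken the dipole and that the alkene would partly compensate. The forecaster judged that turning two pi bonds into two sigma bonds should release much energy, and it reasoned that the transition state should therefore lie early.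

The geometry comes before any energy. In the calculation the path runs in one stage, and the saddle point, where the reacting atoms form a ring of five atoms, carries a single imaginary frequency of 378i cm-1. At the substituted carbon the optimised structure has an N3-C8 distance of 2.14 Å at the transition state, against an N3-C8 distance of 1.46 Å at the product end of the path. On this contact, the blind forecast of 2.45 Å for N3-C8 at the transition state was 0.31 Å too long. At the methylene end the same structure shows an N4-C7 distance of 2.07 Å, and the bond ends at an N4-C7 distance of 1.48 Å at the product end of the path. The blind forecast of 2.15 Å for N4-C7 at the transition state was 0.08 Å too long, which counts as a hit.

How much of the bonding change has taken place is a matter of bond orders, and bond orders are Wiberg bond orders in the IAO basis, at B3LYP-D3(BJ)/def2-SVP. By this count N3-C8 stands at 32% of its change in bond order at the transition state, and N4-C7 stands at 41% of its change in bond order. For the pair, the two forming bonds have made 37% of their change in bond order on average. Within the two partners the calculation finds C8-C7 with a bond order of 1.51 and N3-N5 with a bond order of 1.42. As to the position of the saddle point on the path, the blind forecast that the transition state would be early holds: this is an early transition state.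

The energies need a convention: unless something else is named, an energy here is an electronic energy at ωB97M-V/def2-TZVP on geometries from B3LYP-D3(BJ)/def2-SVP in the gas phase, and a barrier is counted from the separated molecules. The product side is reached with a reaction energy in electronic energy between the separate, relaxed molecules of the two sides at ωB97M-V/def2-TZVP//B3LYP-D3(BJ)/def2-SVP in the gas phase that comes to -33.6 kcal/mol. A breakdown is available only at the level of the geometry, where the 22.6 kcal/mol of electronic energy to distort partner A, the 9.1 kcal/mol of electronic energy to distort partner B and the electronic interaction energy of -26.0 kcal/mol between them add up to the barrier of 5.7 kcal/mol in electronic energy above the separated molecules at B3LYP-D3(BJ)/def2-SVP in the gas phase. The single-point treatment yields a barrier in electronic energy above the separated molecules at ωB97M-V/def2-TZVP//B3LYP-D3(BJ)/def2-SVP in the gas phase that comes to 14.5 kcal/mol. Against that value, the blind forecast of 19.0 kcal/mol for the barrier in electronic energy above the separated molecules at ωB97M-V/def2-TZVP//B3LYP-D3(BJ)/def2-SVP in the gas phase was 4.5 kcal/mol too high.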